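Acetyl member: `CC(=O)[C:9]1=[CH:4][C@H:1](C)[C:7](=[O:8])[CH2:3]1>>CC(=O)[C:9](/[CH:4]=[CH:1]/C)=[CH2:3].[C-:7]#[O+:8]`

Formyl member: `C[C@H:1]1[CH:4]=[C:9](C=O)[CH2:3][C:7]1=[O:8]>>C/[CH:1]=[CH:4]/[C:9](C=O)=[CH2:3].[C-:7]#[O+:8]`

One class holds both reactions shown: taken from left to right as drawn, either one is a cheletropic loss of carbon monoxide from a cyclic ketone to a diene.

Single change between the two structures: the group on C9, an acetyl group in the acetyl member, a formyl group in the formyl member. Left-hand side of each reaction: one molecule, a five-membered cyclic ketone with one ring double bond and a methyl group on a stereocentre. Right-hand side of each: two molecules, an open-chain diene and carbon monoxide. Ring atoms in order, for both members: C1, C4, C9, C3, C7, with O8 on C7. Gone on the right: C1-C7 and C3-C7, both broken, so the ring is open and C7 stands with O8 alone, drawn with a triple bond and opposite formal charges. New on the right: C1-C4 rises to a double bond, C9-C3 rises to a double bond, and C4-C9 drops to a single bond. The stereocentre at C1 is gone, and C3 is a methylene end. Where the changed group sits: on the left, on C9, an atom of the ring double bond and the neighbour of C3, with neither broken bond on C9 itself. On the right, on C9 again, the inner diene carbon between C4 and C3.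

What is compared throughout is the electronic reaction energy at B3LYP-D3(BJ)/def2-SVP; in the solvent model no structure is relaxed again: reactants and products stand as optimised in the gas phase; two reaction energies within 1.0 kcal/mol of each other are too close to call; otherwise the more negative one is named as the lower; for both members the reaction energy is taken between the separate, relaxed molecules of the two sides, right-hand side less left-hand side.

In the gas phase the reaction energy of the acetyl member is 30.8 kcal/mol and that of the formyl member 28.5 kcal/mol: the formyl member is lower in reaction energy by 2.3 kcal/mol.

The acetyl member's reaction energy in a conductor-like polarizable continuum model of toluene amounts to 32.4 kcal/mol, the formyl member's to 30.1 kcal/mol; the difference comes to 2.3 kcal/mol, and the lower value belongs to the formyl member.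

The difference, the formyl member's reaction energy less the acetyl member's, is itself a reaction energy: that of a formal exchange, the formyl member's reaction run forwards and the acetyl member's run backwards.

Between the gas phase and the conductor-like model of toluene the shifts in reaction energy are +1.6 kcal/mol for the acetyl member, +1.6 kcal/mol for the formyl member; the difference is -2.3 kcal/mol both times: unchanged to the tenth.

Within the class (320 counted pairs from 264 reactions), 0.2 kcal/mol is the median size of a difference's change, 1.3 kcal/mol that of a reaction energy's shift; in eight pairs out of ten the change is 0.4 kcal/mol or less; ranking is possible in the gas phase for 192 pairs: in the conductor-like model of toluene the ranking comes out the same in 178, opposite in none, too close to call in 14; this pair was itself counted.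

For one more pair from the class, the difference in the gas phase serves as the estimate in the conductor-like model of toluene, to within 0.4 kcal/mol eight times out of ten; the ranking is kept in 178 of 192 ranked pairs; the 0.2 kcal/mol of a difference compares with 1.3 kcal/mol for a reaction energy on its own: at least double; what is measured is the change of medium, not the error of the continuum model.

In this pair the difference is the same to the tenth at both settings, within the rule's 0.4 kcal/mol; in the gas phase as in the conductor-like model of toluene, the lower reaction energy belongs to the formyl member.

How often such an estimate holds was counted on some computed cases of the class; for further cases it may hold less often.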